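I start with what is drawn: `COC(=O)[C:6]([C:5](C(=O)C(F)(F)F)=[CH2:1])=[N+:2]=[N-:4]>>COC(=O)[C:6]1=[C:5](C(=O)C(F)(F)F)[CH2:1][N:4]=[N:2]1`. C6 carries the ester group and the diazo unit, with N2 bound to it and N4 at the end. C5, its neighbour, carries the trifluoroacetyl group. C1 is a bare methylene end. C1-N4 forms. C5-C6 rises to a double bond. C1-C5 and N2-C6 each drop to a single bond. The product is a five-membered ring with two adjacent nitrogens.

The step drawn here, read from left to right, is a 1,5-electrocyclisation of a vinyldiazo compound to a 3H-pyrazole.

How high is the climb, and where does it end? Before any number, I take the forecaster's view from the structures alone. The forecaster reasoned that the ester and the trifluoroacetyl group pull electron density out of the diazo carbon and the vinyl system. It expected this to stabilise the reactant strongly. A reactant that stable would be reluctant to give up its delocalisation, so the barrier should stand above that of the unsubstituted parent. The forecaster thought the unsubstituted methylene at C1 would take the incoming nitrogen easily. The forecaster argued that the new sigma bond and the conjugation in the product would outweigh the loss of the diazo delocalisation. It expected the closure to run downhill, though less so than for the unsubstituted parent.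

I take the height first. The level is ωB97M-V/def2-TZVP//B3LYP-D3(BJ)/def2-SVP in the gas phase and the energies are given in electronic energy, unless something else is named; a barrier is counted from the reactant at its lowest located minimum. The climb to the saddle point comes out as a barrier of 29.2 kcal/mol in electronic energy above the reactant at its lowest located minimum at ωB97M-V/def2-TZVP//B3LYP-D3(BJ)/def2-SVP in the gas phase. The blind forecast of 21.0 kcal/mol for the barrier in electronic energy above the reactant at its lowest located minimum at ωB97M-V/def2-TZVP//B3LYP-D3(BJ)/def2-SVP in the gas phase was 8.2 kcal/mol too low.

I go on through the kinds of energy. Zero-point energy is the vibrational energy that a molecule keeps even at absolute zero. With that term included, I reach a barrier of 28.2 kcal/mol in electronic energy with zero-point energy above the reactant at its lowest located minimum at ωB97M-V/def2-TZVP//B3LYP-D3(BJ)/def2-SVP in the gas phase. Enthalpy is my next stop, and there I find a barrier of 27.6 kcal/mol in enthalpy above the reactant at its lowest located minimum at ωB97M-V/def2-TZVP//B3LYP-D3(BJ)/def2-SVP in the gas phase. Free energy comes next, with a barrier of 29.0 kcal/mol in free energy (harmonic, 1 atm) above the reactant at its lowest located minimum at ωB97M-V/def2-TZVP//B3LYP-D3(BJ)/def2-SVP in the gas phase. I change the treatment of the low modes and read a barrier of 28.7 kcal/mol in free energy (low modes after Grimme, 1 atm) above the reactant at its lowest located minimum at ωB97M-V/def2-TZVP//B3LYP-D3(BJ)/def2-SVP in the gas phase. Now I change the standard state, and this treatment gives a barrier of 28.7 kcal/mol in free energy (low modes after Grimme, 1 M) above the reactant at its lowest located minimum at ωB97M-V/def2-TZVP//B3LYP-D3(BJ)/def2-SVP in the gas phase. I return to the harmonic treatment in that standard state and get a barrier of 29.0 kcal/mol in free energy (harmonic, 1 M) above the reactant at its lowest located minimum at ωB97M-V/def2-TZVP//B3LYP-D3(BJ)/def2-SVP in the gas phase.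

Now I follow the step to its end. The path closes with a -5.9 kcal/mol reaction energy in electronic energy between the minima at the two ends of the path at ωB97M-V/def2-TZVP//B3LYP-D3(BJ)/def2-SVP in the gas phase. The geometry level has a 0.6 kcal/mol reaction energy in electronic energy between the minima at the two ends of the path at B3LYP-D3(BJ)/def2-SVP in the gas phase. The relaxed species give a -5.4 kcal/mol reaction energy in electronic energy between the separate, relaxed molecules of the two sides at ωB97M-V/def2-TZVP//B3LYP-D3(BJ)/def2-SVP in the gas phase. Concerning the end point, the blind forecast of -14.0 kcal/mol for the reaction energy in electronic energy between the separate, relaxed molecules of the two sides at ωB97M-V/def2-TZVP//B3LYP-D3(BJ)/def2-SVP in the gas phase was 8.6 kcal/mol too low.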